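How do I follow what the bonds of this imidate do as it rearranges, from one end of the path to the other?

The patient way is to read the structures and only then turn to the numbers, so start at the reactant end of the path, with every bond as drawn: `CC(C)O/[CH:7]=[CH:8]/[CH2:5][O:1][C:2](C)=[NH:3]>>CC(C)O[C@H:7]([NH:3][C:2](C)=[O:1])[CH:8]=[CH2:5]`. As drawn, from left to right, this step is a [3,3]-sigmatropic rearrangement of an allylic imidate to an amide (the Overman type).

Walk along the reactant. C7 carries the isopropoxy group and a double bond to C8. C8 is joined to C5, C5 to O1 and O1 to C2, and C2 carries a methyl group and a double bond to N3. So N3 and C7 stand at the two ends of a chain of six atoms: N3, C2, O1, C5, C8, C7.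

Now read the product. N3 is bonded to C7, and O1 is bonded only to C2. N3-C7 forms and O1-C5 breaks. Around C2, C2-O1 rises to a double bond and N3-C2 drops to a single bond. At the other end of the chain, C5-C8 rises to a double bond and C8-C7 drops to a single bond, which leaves C5 as a methylene end. The isopropoxy group stays on C7, and the methyl group stays on C2. C7 now holds four different groups: the isopropoxy oxygen, N3, C8 and a hydrogen. At the transition state the six atoms of the chain form a ring, and its shape is a chair.

That is all the drawings tell us, so the rest comes from the calculation, one question at a time. Two conventions come along with it. Unless something else is named, an energy here is an electronic energy at B3LYP-D3(BJ)/def2-SVP in the gas phase and a barrier is counted from the minimum at the reactant end of the path. Likewise, the charges are IAO charges and the bond orders are of Wiberg's kind, in the IAO basis.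

Where does the transition state lie? The transition state is reached at 42% of the stretch of the path in which the bonds change. Look there at N3-C7 and O1-C5: once 42% of the stretch of the path in which the bonds change lies behind, the electronic energy at B3LYP-D3(BJ)/def2-SVP in the gas phase has come to 31.7 kcal/mol above the minimum at the reactant end of the path; N3-C7 measures 2.20 Å (bond order 0.28), O1-C5 measures 2.03 Å (0.32).

How high is the barrier? The calculation gives a barrier that comes to 31.7 kcal/mol in electronic energy above the minimum at the reactant end of the path at B3LYP-D3(BJ)/def2-SVP in the gas phase. Right beside it stands a barrier that comes to 36.3 kcal/mol in electronic energy above the minimum at the reactant end of the path at ωB97M-V/def2-TZVP//B3LYP-D3(BJ)/def2-SVP in the gas phase.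

Do N3-C7 and O1-C5 change together, or one after the other? Along the path N3-C7 lags behind O1-C5. In numbers, O1-C5 has made half of its change by 33% of the stretch of the path in which the bonds change, while N3-C7 has made half of its change by 59% of that stretch.

Now return to N3-C7 and O1-C5 once more: once 74% of the stretch of the path in which the bonds change lies behind, the electronic energy at B3LYP-D3(BJ)/def2-SVP in the gas phase has come to 21.9 kcal/mol above the minimum at the reactant end of the path; N3-C7 measures 1.84 Å (bond order 0.67), O1-C5 measures 2.34 Å (0.07).

The path goes on beyond the point at 74% of that stretch: the energy there is still 33.3 kcal/mol above the minimum at the product end of the path. Overall, the calculation finds a reaction energy that comes to -11.4 kcal/mol in electronic energy between the minima at the two ends of the path at B3LYP-D3(BJ)/def2-SVP in the gas phase.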